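Question: for the cycloaddition `Cl[C:6]([CH:4]=[CH2:8])=[CH2:9].O=C/[CH:7]=[CH:5]/C(F)(F)F>>O=C[C@H:7]1[CH2:9][C:6](Cl)=[CH:4][CH2:8][C@@H:5]1C(F)(F)F`, how high is the barrier, and how far does the number differ among the levels applied to it?

Two bonds have to be made, and the drawn structures show no bond that breaks outright. C8-C5 forms between the unsubstituted methylene end of the diene `[CH2:8]=[CH:4][C:6](=[CH2:9])Cl` and the alkene carbon that bears the trifluoromethyl group. C9-C7 forms between the other methylene end, the one attached to the chlorine-bearing C6, and the alkene carbon that bears the aldehyde group in `O=C/[CH:7]=[CH:5]/C(F)(F)F`. Within the diene, C8-C4 drops to a single bond, and C6-C9 drops to a single bond as well. Between them, C4-C6 rises to a double bond. In the second molecule, C5-C7 drops to a single bond. The product `O=C[C@H:7]1[CH2:9][C:6](Cl)=[CH:4][CH2:8][C@@H:5]1C(F)(F)F` is a cyclohexene that carries chlorine on C6 and has the aldehyde and trifluoromethyl groups on neighbouring ring carbons.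

At the saddle point the reacting atoms form a ring of six atoms, in the endo arrangement, with the diene s-cis. This saddle point and the minima on both sides of it were optimised at B3LYP-D3(BJ)/def2-SVP in the gas phase; every other level enters as a single point on those geometries.

What does the climb cost at the geometry's own level, and what do the other levels make of it? As a convention, energies are given in electronic energy at B3LYP-D3(BJ)/def2-SVP in the gas phase, unless something else is named, and a barrier is counted from the separated molecules. For this step the calculation finds a barrier of 6.8 kcal/mol in electronic energy above the separated molecules at B3LYP-D3(BJ)/def2-SVP in the gas phase. Beside it stands a reaction energy in electronic energy between the separate, relaxed molecules of the two sides at B3LYP-D3(BJ)/def2-SVP in the gas phase that comes to -50.5 kcal/mol.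

Next comes the other basis set. The single points yield a barrier of 6.4 kcal/mol in electronic energy above the separated molecules at B3LYP-D3(BJ)/6-31G(d)//B3LYP-D3(BJ)/def2-SVP in the gas phase. Set against the geometry's own level, in electronic energy in the gas phase, the change from B3LYP-D3(BJ)/def2-SVP to B3LYP-D3(BJ)/6-31G(d)//B3LYP-D3(BJ)/def2-SVP moves the barrier, counted from the separated molecules, by 0.4 kcal/mol, which counts as about the same. For the two sides of the equation this level has a reaction energy in electronic energy between the separate, relaxed molecules of the two sides at B3LYP-D3(BJ)/6-31G(d)//B3LYP-D3(BJ)/def2-SVP in the gas phase that comes to -50.0 kcal/mol.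

What remains is the third level. Its single points come out with a barrier of 11.2 kcal/mol in electronic energy above the separated molecules at ωB97X-D/def2-SVP//B3LYP-D3(BJ)/def2-SVP in the gas phase. They also give a reaction energy in electronic energy between the separate, relaxed molecules of the two sides at ωB97X-D/def2-SVP//B3LYP-D3(BJ)/def2-SVP in the gas phase that comes to -58.6 kcal/mol. As for the shift, in electronic energy in the gas phase, the change from B3LYP-D3(BJ)/def2-SVP to ωB97X-D/def2-SVP//B3LYP-D3(BJ)/def2-SVP raises the barrier, counted from the separated molecules, by 4.4 kcal/mol. Outside that comparison, ωB97M-V/def2-TZVP, which benchmarks usually find more accurate, gives this step a barrier of 14.3 kcal/mol and a reaction energy of -50.6 kcal/mol on the same geometries.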